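The bonds that have to be made and broken can all be read from this scheme: `CSc1ccc([N:6]=[N+:1]=[N-:4])cc1.CO[C:2]#[CH:5]>>CO[c:2]1[n:4][n:1][n:6](-c2ccc(SC)cc2)[cH:5]1`. The step drawn here, read from left to right, is a 1,3-dipolar cycloaddition of an azide to an alkyne.

Which bonds are they? Look at the labels. Two new bonds have to form, N6-C5 and N4-C2. Three further bonds change their character: N6-N1 and N1-N4 are drawn as double bonds in the azide, C5-C2 is drawn as a triple bond in the alkyne, and all stand as ring bonds in the product. None of them breaks. Does anything leave? No: every atom of the two molecules is still there on the right-hand side.

Now take the molecules in turn. What is the azide? It is a chain of three nitrogens, N6, N1 and N4, drawn with a formal plus charge on the central N1 and a formal minus charge on the terminal N4. N6 is bonded to a benzene ring, and that ring carries a methylthio group para to N6. What is the other partner? It is a terminal alkyne with just two carbons, C2 and C5. C2 bears a methoxy group, joined through its oxygen, and C5 bears one hydrogen.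

Which end of the azide goes to which end of the alkyne? You can read that from the labels: terminal N4 bonds to C2, the carbon with the methoxy group, and N6, the nitrogen with the aryl group, bonds to C5, the carbon with the hydrogen.

What is new on the right? A five-membered triazole ring of three nitrogens and two carbons, with the methoxy group on C2, the hydrogen on C5 and the aryl group on N6.

Counted from the separated molecules; in this class two molecules meet at the saddle point; all at B3LYP-D3(BJ)/def2-SVP, geometries and harmonic frequencies too, as ideal gases at 298.15 K and 1 atm each. From electronic to Gibbs free energy a barrier adds three changes: zero-point energy, thermal enthalpy, and entropy times minus the temperature. A correction of +12.2 kcal/mol leads from 15.5 kcal/mol in electronic energy to 27.7 kcal/mol in free energy. Two molecules become one unit at the saddle point, so free motion turns into vibration: the entropy term alone comes to +11.9 kcal/mol. 132 reactions of the class are counted: their median correction is +12.4 kcal/mol, and four of five run from +11.5 kcal/mol to +14.1 kcal/mol; here it lies inside that range. A margin of 1.7 kcal/mol around the electronic barrier plus 12.4 kcal/mol took in at least four in five of these reactions: keep it for a further reaction. Here: 27.9 kcal/mol by the sum, 27.7 kcal/mol by the calculation: 0.2 kcal/mol apart, inside the margin.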